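`C[C:6](C)=[O+:4][O-:3].C1COC(C[OH:5])O1>>C[C:6](C)([O:4][OH:3])[O:5]CC1OCCO1`

`C[C:6](C)=[O+:4][O-:3].Fc1cc(F)cc(C[OH:5])c1>>C[C:6](C)([O:4][OH:3])[O:5]Cc1cc(F)cc(F)c1`

The two reactions shown share their class: either one, taken from left to right as drawn, is an addition of the O-H bond of a single water or alcohol molecule across a carbonyl oxide, computed in the gas phase.

Same in both: the left-hand side holds two molecules, the carbonyl oxide `C[C:6](C)=[O+:4][O-:3]` and a primary alcohol, and the right-hand side holds one. In the carbonyl oxide, C6 carries two methyl groups and a double bond to O4; O4 has the formal plus charge and the terminal O3 the formal minus charge. The alcohol is `C1COC(C[OH:5])O1` in the 1,3-dioxolan-2-yl member and `Fc1cc(F)cc(C[OH:5])c1` in the 3,5-difluorophenyl member, each with O5 bonded to H5 and to a methylene carbon. The right-hand sides are `C[C:6](C)([O:4][OH:3])[O:5]CC1OCCO1` and `C[C:6](C)([O:4][OH:3])[O:5]Cc1cc(F)cc(F)c1`.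

Bond changes, for both members: C6-O5 forms and O3-H5 forms, while O5-H5 breaks. C6-O4 drops to a single bond, and both formal charges are gone.

The one group that changes is the one on the methylene carbon. In the 1,3-dioxolan-2-yl member it is a saturated five-membered ring of three carbons and two oxygens, attached through the carbon between the two oxygens. In the 3,5-difluorophenyl member it is a six-membered benzene ring with two fluorine atoms, each meta to the ring carbon that carries the methylene. On both sides the methylene carbon lies between this group and O5, and on the right-hand side O5 links that carbon to C6.

The structures of reactants and products were optimised once, in the gas phase, and both media use them; the level B3LYP-D3(BJ)/def2-SVP and electronic energy are common to the four reaction energies; which member has the lower, that is the more negative, reaction energy is said only for differences above 1.0 kcal/mol; either member's reaction energy is a difference between the separate, relaxed molecules of the two sides: right-hand side less left-hand side.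

The reaction energies in the gas phase are -47.7 kcal/mol (the 1,3-dioxolan-2-yl member) and -43.8 kcal/mol (the 3,5-difluorophenyl member); the difference comes to 3.9 kcal/mol, and the lower value belongs to the 1,3-dioxolan-2-yl member.

In a conductor-like polarizable continuum model of acetonitrile the reaction energy of the 1,3-dioxolan-2-yl member is -40.5 kcal/mol and that of the 3,5-difluorophenyl member -35.8 kcal/mol; the two differ by 4.7 kcal/mol, with the 1,3-dioxolan-2-yl member the lower.

The difference, the 3,5-difluorophenyl member's reaction energy less the 1,3-dioxolan-2-yl member's, is itself a reaction energy: that of a formal exchange, the 3,5-difluorophenyl member's reaction run forwards and the 1,3-dioxolan-2-yl member's run backwards.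

The 1,3-dioxolan-2-yl member's reaction energy shifts by +7.2 kcal/mol between the gas phase and the conductor-like model of acetonitrile; the 3,5-difluorophenyl member's shifts by +8.0 kcal/mol; the difference was +3.9 kcal/mol and becomes +4.7 kcal/mol: a change of 0.8 kcal/mol.

For this class the count runs over 132 pairs, which draw on 95 reactions: a reaction energy shifts by 6.8 kcal/mol in the median, a difference by 0.6 kcal/mol (sizes only); eight in ten differences change by 1.6 kcal/mol at most; 87 pairs can be ranked in the gas phase, and in the conductor-like model of acetonitrile the ranking is unchanged in 79, reversed in none and lost, as too close, in 8; this pair was itself counted.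

On a further pair from this class, no correction is applied: the difference in the gas phase is taken over in the conductor-like model of acetonitrile, and eight times out of ten that misses by 1.6 kcal/mol or less; in 79 of the 87 ranked pairs the lower member stays the same; for a single reaction energy the median shift is 6.8 kcal/mol, two times the difference's 0.6 kcal/mol or more; agreement between the two settings is counted; the accuracy of the continuum model is a separate matter.

In this pair the difference changes by 0.8 kcal/mol, within the rule's 1.6 kcal/mol; and the 1,3-dioxolan-2-yl member keeps the lower reaction energy from the gas phase to the conductor-like model of acetonitrile.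

How often such an estimate holds was counted on some computed cases of the class; for further cases it may hold less often.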